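Let us put the two reactants on the board, `C[C:1](=[O:7])O[N:6](C)[C:4]#N` and `C[C:1](=[O:7])O[NH:6][C:4]#N`. Each has an acetyl carbon C1 that carries the carbonyl oxygen O7 and an ester oxygen, and that ester oxygen is bonded to N6. N6 in turn holds the cyano carbon C4. What we change is the remaining group on N6: a methyl group in one member, a hydrogen in the other. The varied group therefore sits directly on a reacting atom.

Now the products, `C[N:6]1O[C@:1]1(C)[O:7][C:4]#N` and `C[C@@:1]1([O:7][C:4]#N)[NH:6]O1`. A three-membered ring of C1, the ester oxygen and N6 is drawn there, and the cyano group is attached to O7. In terms of bonds: N6-C1 forms, C4-O7 forms, N6-C4 breaks. For the methyl case the whole step is `C[C:1](O[N:6](C)[C:4]#N)=[O:7]>>C[C@:1]1([O:7][C:4]#N)O[N:6]1C`. The reacting atoms C1, N6, C4 and O7 form a ring of four atoms at the transition state.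

What would one expect from the drawings alone? The forecaster reasoned that a methyl group should feed electron density to the nitrogen, and that this would help both its attack on the carbonyl carbon and the release of the cyano group. It thought that the hydrogen member's reactant might be stabilised by turning its nitrogen-bound hydrogen toward the carbonyl oxygen. The forecaster expected some cost from the extra group beside the small ring but judged that the electronic effect would count for more. It therefore expected the methyl member to have the lower barrier, with a gap that should be small.

A word on conventions for us all: barriers are counted from the reactant as the data set optimised it on its own; unless something else is named they are given in electronic energy, in the gas phase, at B3LYP-D3/TZVP. The energies are the RGD1 data set's own, at B3LYP-D3/TZVP; the set assigned each saddle point to its reaction with a trained classifier and reports no path followed from any of them at a DFT level; bond orders and charges are ours, at B3LYP-D3(BJ)/def2-SVP on the data set's geometries. On which member: the blind forecast that the methyl member would have the lower barrier holds: the barrier in electronic energy at B3LYP-D3/TZVP in the gas phase (above the reactant as the data set optimised it on its own) for the methyl member, 76.9 kcal/mol, is lower than that for the hydrogen member, 85.7 kcal/mol. As for the size of the difference, the blind forecast of 2.0 kcal/mol for the gap by which the methyl member would lie below the other, both barriers taken in electronic energy at B3LYP-D3/TZVP in the gas phase (above the reactant as the data set optimised it on its own), came out 6.8 kcal/mol too small. Put from one member to the other, the barrier in electronic energy at B3LYP-D3/TZVP in the gas phase (above the reactant as the data set optimised it on its own) of the methyl member lies 8.8 kcal/mol below that of the hydrogen member.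

Next we look at the two saddle points; the bond orders are of Wiberg's kind, in the IAO basis and the charges are IAO charges, at B3LYP-D3(BJ)/def2-SVP on the data set's geometries. The group stands on N6. We ask about its new bond and set it against the others. N6-C1 is further along than N6-C4 at the transition state of the methyl member, and at the transition state of the methyl member, N6-C1 is further along than C4-O7. Turning to the other saddle point, at the transition state of the hydrogen member, N6-C1 is further along than N6-C4, and at the transition state of the hydrogen member, N6-C1 is further along than C4-O7. On position, the transition state is late in both members. Side by side, the two members are about the same in the N6-C1 distance, the C4-O7 distance, the N6-C4 distance, the charge on C1, the charge on O7 and the charge on C4, all at the transition state. That leaves the substituted atom itself: the charge on N6 at the transition state of the methyl member, 0.09 e, is more positive than that at the transition state of the hydrogen member, -0.05 e. Finally, the product side: the reaction energy in electronic energy at B3LYP-D3/TZVP in the gas phase (between the molecules of the two sides, each as the data set optimised it on its own) for the hydrogen member, 35.2 kcal/mol, and that for the methyl member, 34.9 kcal/mol, are about the same.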